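The forecaster could see the structures, the bonds that change, the level, the medium and the question; it could see no number of the calculation. What stood before it was `CS[C:2]([O:1][C@@H:3](CC(F)F)[CH2:9]C)=[S:4]>>C/[CH:9]=[CH:3]/CC(F)F.CS[C:2](=[O:1])[SH:4]`. As drawn, from left to right, this step is a Chugaev elimination.

What can be read off that drawing? C3 carries O1 and a chain ending in a difluoromethyl group. O1 is joined to C2, which is double-bonded to S4 and also bears a methylthio group. C9, next to C3, carries H9 and a methyl group. Two bonds break, H9-C9 and C3-O1, and one forms, H9-S4. C9-C3 rises to a double bond, O1-C2 rises to a double bond, and C2-S4 drops to a single bond.

Everything past that point had to be reasoned. The forecaster pictured S4 reaching for H9 in the same motion that loosens C3-O1. It reasoned that the groups around the reacting atoms should shift the barrier only slightly. The forecaster argued that a step of this class should need heating. For the geometry, H9 was expected to sit roughly between C9 and S4. H9-C9 should be stretched noticeably beyond its normal length, and H9-S4 should still be long compared with a finished bond. C3-O1 was expected to be clearly elongated in the same structure. The forecaster concluded that the transition state should be central, with breaking and forming bonds advanced to comparable degrees.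

Now each of these can be tested, and the energy needs a convention first. The setting, unless another is named: electronic energy, ωB97X-D/def2-TZVP//B3LYP-D3(BJ)/def2-SVP, the gas phase, with a barrier measured from the reactant at its lowest located minimum.

How high is the climb? The calculation gives a 39.3 kcal/mol barrier at ωB97X-D/def2-TZVP//B3LYP-D3(BJ)/def2-SVP in the gas phase, in electronic energy, above the reactant at its lowest located minimum. The blind forecast of 31.5 kcal/mol for the barrier in electronic energy above the reactant at its lowest located minimum at ωB97X-D/def2-TZVP//B3LYP-D3(BJ)/def2-SVP in the gas phase proved 7.8 kcal/mol too low.

What does the whole step cost? Here the answer is a reaction energy of 9.2 kcal/mol at ωB97X-D/def2-TZVP//B3LYP-D3(BJ)/def2-SVP in the gas phase, in electronic energy, between the separate, relaxed molecules of the two sides.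

Is the structure at the top a genuine saddle point, on a path with no intermediate hidden in it? The optimised structure has a single imaginary frequency of 416i cm-1, and the path has a single stage.

Where does H9 stand? The breaking bond comes in with H9-C9 at 1.10 Å at the reactant end of the path and then H9-C9 at 1.24 Å at the transition state. The forecast of 1.38 Å for H9-C9 proved 0.14 Å too long.

And how close has S4 come? The path has H9-S4 at 1.36 Å at the product end of the path and H9-S4 at 1.81 Å at the transition state. The forecast of 1.66 Å for H9-S4 proved 0.15 Å too short.

What of the carbon-oxygen bond? The computed path has C3-O1 at 1.46 Å at the reactant end of the path and C3-O1 at 2.14 Å at the transition state.

Lengths in ångström cannot be set side by side across different kinds of bond, and the next quantity to ask for is the bond order. By bond order is meant the Wiberg bond order in the IAO basis, by charge the IAO charge, at B3LYP-D3(BJ)/def2-SVP.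

The three bonds show an H9-C9 bond order of 0.58 at the transition state, an H9-S4 bond order of 0.31 and a C3-O1 bond order of 0.26. How far has each come? H9-C9 has covered 39% of the way to its product bond order. H9-S4 has covered 33% of the way to its product bond order. C3-O1 has covered 70% of the way to its product bond order. The bonds are thus less evenly advanced than the forecaster expected, with C3-O1 ahead of the two bonds to H9.

And the charges on the atoms of that third bond? The oxygen end shows O1 with a charge of -0.30 e at the reactant end of the path and O1 with a charge of -0.43 e at the transition state. The carbon end shows C3 with a charge of 0.10 e at the reactant end of the path and C3 with a charge of 0.09 e at the transition state.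

What about the sequence along the path? Along the path H9-C9 lags behind C3-O1, and along the path H9-S4 lags behind C3-O1. Along the path H9-C9 and H9-S4 change together.

One overall measure remains. The three forming and breaking bonds have made 47% of their change in bond order on average at the transition state, and the calculation adds a synchronicity of 0.76 at the transition state. As to the overall character, the blind forecast that the transition state would be central holds: this is a central transition state.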